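`F[C:7]([CH:8]=[CH2:6])=[CH2:4].O=C1C=CC(=O)[CH:2]=[C:3]1Br>>O=C1C=CC(=O)[C@H:2]2[CH2:4][C:7](F)=[CH:8][CH2:6][C@@:3]12Br`

`F[C:7]([CH:8]=[CH2:6])=[CH2:4].O=C1C=CC(=O)[CH:2]=[C:3]1Cl>>O=C1C=CC(=O)[C@@H:2]2[CH2:4][C:7](F)=[CH:8][CH2:6][C@:3]12Cl`

The two reactions shown share their class: either one, taken from left to right as drawn, is a Diels-Alder reaction.

One group is changed between the two reactions: the bromo member has a bromine atom on C3 where the chloro member has a chlorine atom. On the left-hand side of each reaction stand two separate molecules. The first is the same in both members, `[CH2:6]=[CH:8][C:7](=[CH2:4])F`, an open chain of four carbons in the order C4, C7, C8, C6, with fluorine on C7 and double bonds at C7-C4 and C6-C8. The second is a six-membered ring with two carbonyl groups, `O=C1C=CC(=O)[C:3](Br)=[CH:2]1` in the bromo member and `O=C1C=CC(=O)[C:3](Cl)=[CH:2]1` in the chloro member; its double bond C3-C2 joins the carbon holding the halogen to a carbon holding hydrogen. On the right-hand side stands one molecule, `O=C1C=CC(=O)[C@:3]2(Br)[CH2:6][CH:8]=[C:7](F)[CH2:4][C@H:2]12` in the bromo member and `O=C1C=CC(=O)[C@@:3]2(Cl)[CH2:6][CH:8]=[C:7](F)[CH2:4][C@@H:2]12` in the chloro member. It has two new bonds, C6-C3 and C4-C2, which close a second six-membered ring of C2, C4, C7, C8, C6 and C3, sharing C3-C2 with the original ring. C7-C4, C6-C8 and C3-C2 each drop to a single bond, and C8-C7 rises to a double bond. The halogen sits on an atom whose bonds change, on both sides: C3 is a double-bonded ring carbon on the left-hand side, and a carbon shared by both rings on the right-hand side.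

The four reaction energies are electronic energies, computed for the gas phase; which member has the lower, that is the more negative, reaction energy is said only for differences above 1.0 kcal/mol; right-hand side less left-hand side, taken between the separate, relaxed molecules of the two sides: that is either member's reaction energy; the four numbers rest on the structures optimised at B3LYP-D3(BJ)/def2-SVP.

The bromo member's reaction energy at B3LYP-D3(BJ)/def2-SVP amounts to -44.0 kcal/mol, the chloro member's to -43.6 kcal/mol; the two differ by 0.4 kcal/mol: too close to call.

The bromo member has a reaction energy of -36.1 kcal/mol at B3LYP-D3(BJ)/def2-TZVP, the chloro member one of -34.8 kcal/mol; the two differ by 1.3 kcal/mol, with the bromo member the lower.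

The difference, the chloro member's reaction energy less the bromo member's, is itself a reaction energy: that of a formal exchange, the chloro member's reaction run forwards and the bromo member's run backwards.

Putting B3LYP-D3(BJ)/def2-TZVP in place of B3LYP-D3(BJ)/def2-SVP shifts the bromo member's reaction energy by +7.9 kcal/mol and the chloro member's by +8.8 kcal/mol; the difference reads +0.4 kcal/mol at B3LYP-D3(BJ)/def2-SVP and +1.3 kcal/mol at B3LYP-D3(BJ)/def2-TZVP and so changes by 0.9 kcal/mol.

In this class, where 3,580 pairs of 3,825 reactions are counted, the median sizes are 7.7 kcal/mol for the shift of a reaction energy and 0.4 kcal/mol for the change of a difference; in eight pairs out of ten the change stays at 0.9 kcal/mol or less; of 2,304 pairs with a lower member at B3LYP-D3(BJ)/def2-SVP, that member is still the lower at B3LYP-D3(BJ)/def2-TZVP in 2,049, the other one in 27, and the call is too close in 228; this pair is one of the pairs counted for the class.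

If a pair is a new one of this class, the difference at B3LYP-D3(BJ)/def2-SVP serves as the estimate at B3LYP-D3(BJ)/def2-TZVP, to within 0.9 kcal/mol eight times out of ten; the ranking is kept in 2,049 of 2,304 ranked pairs; single reaction energies are shifted at least twice as much, 7.7 kcal/mol against 0.4 kcal/mol in the median; whether either level is right in itself, these counts do not say.

Carried over unchanged, this pair's difference would be off by 0.9 kcal/mol, within the 0.9 kcal/mol allowed; at B3LYP-D3(BJ)/def2-SVP no lower member can be named, while at B3LYP-D3(BJ)/def2-TZVP the bromo member lies lower.

How often such an estimate holds was counted on some computed cases of the class; for further cases it may hold less often.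

The reaction energies are better taken from ωB97M-V/def2-TZVP, which on the same geometries gives -45.8 kcal/mol for the bromo member and -45.1 kcal/mol for the chloro member.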